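`COc1cc[c:5](-[c:8]2[n:6][o:9][c:2](=O)[o:3]2)cc1>>COc1cc[c:5]([N:6]=[C:8]=[O:3])cc1.O=[C:2]=[O:9]`

`N#Cc1cc[c:5](-[c:8]2[n:6][o:9][c:2](=O)[o:3]2)cc1>>N#Cc1cc[c:5]([N:6]=[C:8]=[O:3])cc1.O=[C:2]=[O:9]`

Taken from left to right as drawn, each of the two reactions is a loss of carbon dioxide from a dioxazolone to an isocyanate (the Lossen type).

One group separates the two structures: the 4-methoxyphenyl member carries a methoxy group where the 4-cyanophenyl member carries a cyano group. On the left-hand side of each reaction stands a single molecule, a five-membered dioxazolone ring of the atoms C8, N6, O9, C2 and O3, with a benzene ring attached to C8 through its carbon C5; C2 also bears a carbonyl oxygen outside the ring. On the right-hand side stand two molecules: an isocyanate, in which C5 bears N6, N6 is bonded to C8 and C8 to O3, and carbon dioxide, made up of C2, O9 and the carbonyl oxygen. The bond changes are the same in both reactions. The right-hand side has a new bond C5-N6. C5-C8, N6-O9 and C2-O3 are gone, and the five-membered ring with them. C8-O3 rises to a double bond, and O9-C2 rises to a double bond. The changed group stands on the benzene ring, on the carbon opposite C5, three ring bonds away from C5, on each side of the reaction.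

The structures of reactants and products were optimised once, at B3LYP-D3(BJ)/def2-SVP, and both levels use them; both reaction energies are defined alike: the difference between the separate, relaxed molecules of the two sides, with the left-hand side subtracted; lower means further towards the negative; at 1.0 kcal/mol or less apart, two reaction energies are too close to call; neither the kind of energy nor the medium changes: each number is an electronic reaction energy in the gas phase. At B3LYP-D3(BJ)/def2-SVP the reaction energy of the 4-methoxyphenyl member is -38.9 kcal/mol and that of the 4-cyanophenyl member -42.8 kcal/mol: a difference of 3.9 kcal/mol, and the 4-cyanophenyl member lies lower. For the reaction energy at B3LYP-D3(BJ)/def2-TZVP the calculation returns -42.7 kcal/mol for the 4-methoxyphenyl member and -46.7 kcal/mol for the 4-cyanophenyl member; the 4-cyanophenyl member's reaction energy is the lower of the two, by 4.0 kcal/mol. The difference, the 4-cyanophenyl member's reaction energy less the 4-methoxyphenyl member's, is itself a reaction energy: that of a formal exchange, the 4-cyanophenyl member's reaction run forwards and the 4-methoxyphenyl member's run backwards. From B3LYP-D3(BJ)/def2-SVP to B3LYP-D3(BJ)/def2-TZVP, -3.8 kcal/mol is the shift of the 4-methoxyphenyl member's reaction energy and -3.9 kcal/mol that of the 4-cyanophenyl member's; that takes the difference from -3.9 kcal/mol to -4.0 kcal/mol: a change of 0.1 kcal/mol. Within the class (269 counted pairs from 190 reactions), a pair's difference changes by a median of 0.1 kcal/mol, against 3.8 kcal/mol for a reaction energy alone, both as sizes; in eight pairs out of ten the change is 0.3 kcal/mol or less; a lower member is named at B3LYP-D3(BJ)/def2-SVP in 104 pairs; at B3LYP-D3(BJ)/def2-TZVP that member stays lower in 101, gives way in none, and the call is too close in 3; this pair was itself counted for the class. Given a further pair from this class, estimate the difference at B3LYP-D3(BJ)/def2-TZVP by the one at B3LYP-D3(BJ)/def2-SVP; eight times out of ten the two lie within 0.3 kcal/mol; in 101 of the 104 ranked pairs the lower member stays the same; one reaction energy alone shifts by 3.8 kcal/mol in the median, at least double the 0.1 kcal/mol of a difference; the 0.3 kcal/mol reflects how the differences scatter, not how accurate either level is. In this pair the difference changes by 0.1 kcal/mol, within the rule's 0.3 kcal/mol; the ranking is the same both times: the 4-cyanophenyl member lies lower at B3LYP-D3(BJ)/def2-SVP and at B3LYP-D3(BJ)/def2-TZVP.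

How often such an estimate holds was counted on some computed cases of the class; for further cases it may hold less often.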